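Begin at the reactant end of the path, and keep two molecules in view, the azide `C[N:8]=[N+:9]=[N-:6]` and the isocyanate `COc1ccc([N:5]=[C:4]=O)cc1`. Nothing has been joined yet, so you can read every atom off the drawing. In the azide you have a row of three nitrogens: N8 carries the methyl group, N9 stands in the middle with the formal positive charge, and N6 is the end atom with the formal negative charge. In the isocyanate, N5 carries the benzene ring, which has a methoxy group para to N5, and C4 sits between N5 and the oxygen, doubly bonded to each. Here is the step as drawn, with those labels on it: `C[N:8]=[N+:9]=[N-:6].COc1ccc([N:5]=[C:4]=O)cc1>>COc1ccc(-[n:5]2[n:6][n:9][n:8](C)[c:4]2=O)cc1`. The step drawn here, read from left to right, is a 1,3-dipolar cycloaddition of an organic azide to an isocyanate.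

Now compare the two sides, atom by atom. Two bonds form: N8-C4 and N6-N5. The methyl group stays on N8, the benzene ring stays on N5, and the oxygen stays on C4. The three nitrogens of the azide stay linked in their row, and the new bonds tie both ends of that row to the isocyanate. You can walk round the ring of the drawn product, from N5 to N6, N9, N8, C4 and back to N5, and count five atoms. C4-N5 drops to a single bond, and so does N8-N9. Mind the bookkeeping: every atom of the two molecules is found again in the one product.

That is what the drawing can tell you. What it leaves open is energy and position along the path, and for those you need the calculation. Unless something else is named, an energy here is an electronic energy at B3LYP-D3(BJ)/def2-SVP in the gas phase and a barrier is counted from the complex of the two partners. By bond order is meant the Wiberg bond order in the IAO basis, by charge the IAO charge.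

Where does the transition state lie? The transition state is reached at 45% of the stretch of the path in which the bonds change. Look there at the pairs N8 with C4 and N6 with N5. In the calculation, at 45% of the stretch of the path in which the bonds change, the electronic energy at B3LYP-D3(BJ)/def2-SVP in the gas phase is 23.5 kcal/mol above the complex of the two partners, with N8-C4 at 1.75 Å (bond order 0.53), N6-N5 at 2.39 Å (0.19). How far have the two forming bonds come by then? The two forming bonds have made 32% of their change in bond order at the transition state, on average: by that measure (under 40% early, over 60% late) it is early; where it lies on the way, in per cent of the stretch, is another measure.

How high is the barrier? The calculation gives a barrier that comes to 23.5 kcal/mol above the complex of the two partners, in electronic energy at B3LYP-D3(BJ)/def2-SVP in the gas phase. Beside it stands a barrier that comes to 25.2 kcal/mol above the complex of the two partners, in electronic energy at ωB97M-V/def2-TZVP//B3LYP-D3(BJ)/def2-SVP in the gas phase. Along the path the bonds change in one stage.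

Now carry on along the path and read N8-C4 and N6-N5 once again. At 100% of the stretch of the path in which the bonds change, the electronic energy at B3LYP-D3(BJ)/def2-SVP in the gas phase is 17.3 kcal/mol below the complex of the two partners, with N8-C4 at 1.40 Å (bond order 1.06), N6-N5 at 1.46 Å (1.07). Note that the path goes on beyond the point at 100% of that stretch: the energy there is still 7.9 kcal/mol above the minimum at the product end of the path. The step has a reaction energy that comes to -25.2 kcal/mol between the minima at the two ends of the path, in electronic energy at B3LYP-D3(BJ)/def2-SVP in the gas phase.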